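`FC(F)(F)[C:1](=[CH2:6])[CH2:3][CH2:8][C:2](C(F)(F)F)=[CH2:5]`

Take the two bonds at stake, C6-C5 to be made and C3-C8 to be broken, and read them off the reaction as drawn: `FC(F)(F)[C:1](=[CH2:6])[CH2:3][CH2:8][C:2](C(F)(F)F)=[CH2:5]>>FC(F)(F)[C:1]([CH2:6][CH2:5][C:2](C(F)(F)F)=[CH2:8])=[CH2:3]`.

As drawn, from left to right, this step is a Cope rearrangement.

What is the molecule you start from? It is an open chain of six carbons, `C=C(CCC(=C)C(F)(F)F)C(F)(F)F`, with a double bond at each end and a trifluoromethyl group on each of the two alkene carbons nearest the middle. Follow the labels along that chain: C6, C1, C3, C8, C2, C5. C6 and C5 are the two methylene ends, each doubly bonded to its neighbour. C1 and C2 carry the trifluoromethyl groups, one each. C3 and C8 are the two methylene carbons in the middle, joined by the single bond C3-C8.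

Which atoms meet? The two chain ends do: the new bond C6-C5 forms between them, and C3-C8 breaks in the same step. And the double bonds? C6-C1 drops to a single bond, and so does C2-C5, while C1-C3 rises to a double bond, and so does C8-C2. At the saddle point the six reacting atoms form a ring, in the order C1, C3, C8, C2, C5, C6, and that ring has the shape of a boat.

What is new in the product? Its middle single bond is C6-C5, and C3 and C8 are now the methylene ends, doubly bonded to C1 and C2, which keep their trifluoromethyl groups. Write it without labels and you get `C=C(CCC(=C)C(F)(F)F)C(F)(F)F`, the same string as the reactant: you tell the two sides apart by the labels alone.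

Gas phase, electronic energies, barriers from the reactant at its lowest located minimum; the geometries come from B3LYP-D3(BJ)/def2-SVP.

From B3LYP-D3(BJ)/def2-SVP to B3LYP-D3(BJ)/def2-TZVP this step's barrier goes from 39.5 kcal/mol to 39.4 kcal/mol: by -0.1 kcal/mol.

That move has a median of -0.3 kcal/mol in its class (506 steps computed alike) and runs from -1.0 kcal/mol to +0.7 kcal/mol in eight of ten: this step lies inside that span.

A small median move, -0.3 kcal/mol: on a next step of this class computed alike allow for 1.0 kcal/mol around the barrier at B3LYP-D3(BJ)/def2-SVP with the median added: so near the sum came to the barrier at B3LYP-D3(BJ)/def2-TZVP in eight of ten or more of these steps.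

This step's own sum, 39.2 kcal/mol, misses its barrier at B3LYP-D3(BJ)/def2-TZVP by 0.2 kcal/mol: within the allowance.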